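Student: I have a three-membered ring with a carbonyl group and a small molecule with two cumulated double bonds; what happens to the bonds when they react, and what does the barrier of this step come to?

Tutor: Start with the drawing: `C[C:3]1(C)[C:1](=O)[NH:4]1.C=[C:6]=[O:9]>>C=[C:6]([OH:9])[C:3](C)(C)[N:4]=[C:1]=O`. Two methyl groups sit on C3, and C3 bears no hydrogen. Its neighbours in the ring are the carbonyl carbon C1 and the nitrogen N4, and N4 bears H4. In the partner, C6 stands between a methylene end and O9, with a double bond to each.

Sorted by what happens to the bonds, this step stands with steps that start from two molecules, from a public data set, recomputed at one level, in which likewise a carbon-carbon bond forms, a hydrogen-oxygen bond forms, a carbon-carbon bond breaks, a hydrogen-nitrogen bond breaks, a carbon-nitrogen single bond becomes a double bond and a carbon-oxygen double bond becomes a single bond. For the class it counts which bonds change and which of them share an atom, nothing else in the molecules; no member has more than 10 non-hydrogen atoms.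

Now take the step bond by bond. The ring of `C[C:3]1(C)[NH:4][C:1]1=O` has three atoms: C3, C1 and N4. C3-C1 breaks and this ring is lost, while C3 stays bonded to N4 and to its two methyl groups. C3-C6 forms, joining the ring carbon to the central carbon of `C=[C:6]=[O:9]`. N4-H4 breaks and O9-H4 forms. N4-C1 rises to a double bond, and C6-O9 drops to a single bond. At the saddle point the reacting atoms form a ring of six atoms: C3, C1, N4, H4, O9 and C6. The product `C=[C:6]([OH:9])[C:3](C)(C)[N:4]=[C:1]=O` is an open chain: C6 now bears a hydroxyl group and keeps its methylene end, and C1 has a double bond to N4 and a double bond to its oxygen.

B3LYP-D3(BJ)/def2-SVP for energies, geometries and harmonic frequencies alike, ideal gases at 298.15 K and 1 atm each; in this class two molecules meet at the saddle point, and barriers count from the separated molecules. The Gibbs free energy of activation is the electronic barrier plus the changes in zero-point energy and thermal enthalpy, plus the entropy term, which is minus the temperature times the change in entropy. This step's barrier: 27.0 kcal/mol in electronic energy, 38.0 kcal/mol in free energy; the correction is +11.0 kcal/mol. By itself the entropy term is +10.9 kcal/mol: two molecules that moved freely are one unit at the saddle point, and that motion is now vibration. 92 steps of the class are counted: their median correction is +11.3 kcal/mol, and four of five run from +9.6 kcal/mol to +12.6 kcal/mol; this step's correction lies inside that range. With 11.3 kcal/mol added, the electronic barrier met the barrier in free energy within 1.7 kcal/mol in at least four of five counted steps; the same serves for a further step of the class. Tried on this step: 27.0 kcal/mol and 11.3 kcal/mol add up to 38.3 kcal/mol; the calculation gives 38.0 kcal/mol: 0.3 kcal/mol off, inside the margin.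

How often such an estimate holds was counted on some computed cases of the class; for further cases it may hold less often.

With the geometries unchanged, a better level, ωB97M-V/def2-TZVP, gives this step an electronic barrier of 36.3 kcal/mol.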